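Exam question: for the step `CC[C@@:9]1(c2cc(F)cc(F)c2)[CH2:2][C:6](=O)[O:3]1>>CC[C:9](c1cc(F)cc(F)c1)=[CH2:2].O=[C:6]=[O:3]`, how high is the barrier and what does the transition state look like?

On seeing the structures, the forecaster thought of a four-membered lactone ring whose two ring bonds would have to go. The step drawn here, read from left to right, is a loss of carbon dioxide from a beta-lactone ([2+2] cycloreversion to an alkene). The ring holds C9, C2, C6 and O3. C9 is a quaternary carbon that carries an ethyl group and an aryl ring with two fluorine atoms, C2 is a methylene, and C6 is the carbonyl carbon. C2-C6 and C9-O3 break, C2-C9 rises to a double bond, and O3-C6 rises to a double bond in the carbon dioxide that leaves.

The forecaster reasoned that stretching C9-O3 would place partial positive charge on C9, and that a tertiary benzylic center should carry that charge well. It thought the two fluorine atoms would blunt this stabilization somewhat, but that the tertiary character would remain. The forecaster argued that breaking C2-C6 in the lead would put charge on an unsubstituted methylene, and that this would be far less favorable. From this one would expect C9-O3 to be the more advanced of the two cleavages at the transition state, with C2-C6 lagging. The forecaster pictured C9-O3 stretched well beyond its bonding distance and C2-C6 stretched less.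

For the climb, it reasoned that the tertiary benzylic stabilization at C9 would bring the barrier below that of the unsubstituted parent lactone. The forecaster judged that the fluorine atoms and the lack of any donor on the aryl ring would keep the barrier from dropping very far. It pictured both ring bonds as substantially broken and the new double bond as only partly formed. It concluded that the transition state would lie centrally between reactant and products, with the carbon dioxide fragment still bent.

Now the calculation. Unless something else is named, an energy here is an electronic energy at B3LYP-D3(BJ)/def2-SVP in the gas phase, and a barrier is counted from the minimum at the reactant end of the path. Between reactant and products it locates a saddle point with a single imaginary frequency of 721i cm-1. That saddle point stands at a barrier of 33.0 kcal/mol in electronic energy above the minimum at the reactant end of the path at B3LYP-D3(BJ)/def2-SVP in the gas phase. The blind forecast of 33.0 kcal/mol for the barrier in electronic energy above the minimum at the reactant end of the path at B3LYP-D3(BJ)/def2-SVP in the gas phase is exactly the calculated value and counts as a hit. Over the whole step the calculation arrives at a reaction energy in electronic energy between the minima at the two ends of the path at B3LYP-D3(BJ)/def2-SVP in the gas phase that comes to -14.0 kcal/mol.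

Turning to the geometry, the carbon-carbon bond of the ring starts from a C2-C6 distance of 1.53 Å at the reactant end of the path and reaches a C2-C6 distance of 1.73 Å at the transition state. The forecast of 1.95 Å for C2-C6 is 0.22 Å longer than the calculated value. The carbon-oxygen bond of the ring starts from a C9-O3 distance of 1.48 Å at the reactant end of the path and reaches a C9-O3 distance of 2.23 Å at the transition state. The forecast of 2.10 Å for C9-O3 is 0.13 Å shorter than the calculated value and counts as a hit.

How far have the bonds come at the saddle point? By bond order is meant the Wiberg bond order in the IAO basis, by charge the IAO charge. The two ring bonds that break stand at a bond order of 0.62 for C2-C6 at the transition state and a bond order of 0.16 for C9-O3. The other two ring bonds come in with a bond order of 1.21 for C2-C9 and a bond order of 1.48 for O3-C6. C2-C6 has made 34% of its change in bond order, and C9-O3 has made 82% of its change in bond order. A second measure is the motion of the atoms at the saddle point. C2-C6 makes up 69% of the stretching of the two breaking bonds in the imaginary mode, and C9-O3 makes up 31% of the stretching of the two breaking bonds in the imaginary mode. The step has a synchronicity of 0.59 at the transition state. The two breaking bonds have made 58% of their change in bond order on average at the transition state. The blind forecast that the transition state would be central holds: the saddle point is central.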